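Notes to self on what "the barrier" means for one cycloaddition, `Fc1cccc([C:5]#[N+:4][O-:7])c1.CS[CH:3]=[CH2:6]>>CS[C@H:3]1[O:7][N:4]=[C:5](c2cccc(F)c2)[CH2:6]1`. Start with the drawings. In `[O-:7][N+:4]#[C:5]c1cccc(F)c1` the carbon C5 carries the fluorophenyl ring, with the fluorine meta to the point of attachment, and is triply bonded to N4, which bears the formal positive charge; O7 bears the negative one. In `[CH2:6]=[CH:3]SC` the carbon C3 carries the methylthio group and C6 is the plain methylene end. C5-C6 forms and O7-C3 forms. The product `CS[C@@H]1CC(c2cccc(F)c2)=NO1` holds a ring of five atoms, with sulfur on the carbon next to the ring oxygen.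

The forecaster reasoned that the sulfur substituent should ease the addition relative to an unactivated alkene. It thought that the aryl group and the size of the methylthio group would offset part of that help. For the reaction energy the forecaster argued that two pi bonds would be traded for two sigma bonds. It expected a comfortable ring that would keep its conjugation with the aryl group, and so a strong release of energy.

Convention before any number: energies are given in electronic energy at ωB97M-V/def2-TZVP//B3LYP-D3(BJ)/def2-SVP in the gas phase, unless something else is named, and a barrier is counted from the separated molecules. For the saddle point the calculation gives a barrier of 10.8 kcal/mol in electronic energy above the separated molecules at ωB97M-V/def2-TZVP//B3LYP-D3(BJ)/def2-SVP in the gas phase. The blind forecast of 12.0 kcal/mol for the barrier in electronic energy above the separated molecules at ωB97M-V/def2-TZVP//B3LYP-D3(BJ)/def2-SVP in the gas phase was 1.2 kcal/mol too high, which counts as a hit. On the energy of the whole step, the blind forecast of -46.0 kcal/mol for the reaction energy in electronic energy between the separate, relaxed molecules of the two sides at ωB97M-V/def2-TZVP//B3LYP-D3(BJ)/def2-SVP in the gas phase was 6.1 kcal/mol too high.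

Now the kinds of energy, one after another. Zero-point energy is the vibrational energy that a molecule keeps even in its lowest vibrational state. Adding it, going from electronic energy to electronic energy with zero-point energy at B3LYP-D3(BJ)/def2-SVP in the gas phase moves the barrier, counted from the separated molecules, by 0.9 kcal/mol, which counts as about the same. Next, going from electronic energy to enthalpy at B3LYP-D3(BJ)/def2-SVP in the gas phase moves the barrier, counted from the separated molecules, by 0.4 kcal/mol, which counts as about the same. Then the free energy: going from electronic energy to free energy (harmonic, 1 atm) at B3LYP-D3(BJ)/def2-SVP in the gas phase raises the barrier, counted from the separated molecules, by 13.7 kcal/mol. With the low modes treated after Grimme, the same saddle point has a barrier of 25.2 kcal/mol in free energy (low modes after Grimme, 1 atm) above the separated molecules at ωB97M-V/def2-TZVP//B3LYP-D3(BJ)/def2-SVP in the gas phase. Changing the standard state leaves a barrier of 23.3 kcal/mol in free energy (low modes after Grimme, 1 M) above the separated molecules at ωB97M-V/def2-TZVP//B3LYP-D3(BJ)/def2-SVP in the gas phase.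

Last, the level of theory: on the geometries optimised at B3LYP-D3(BJ)/def2-SVP, the saddle point's and those of the minima on both sides, the barrier in electronic energy above the separated molecules in the gas phase comes to 5.2 kcal/mol at B3LYP-D3(BJ)/def2-SVP, 7.8 kcal/mol at B3LYP-D3(BJ)/def2-TZVP, 9.9 kcal/mol at ωB97X-D/def2-SVP and 10.8 kcal/mol at ωB97M-V/def2-TZVP. For the basis set alone, set against B3LYP-D3(BJ)/def2-SVP, B3LYP-D3(BJ)/def2-TZVP//B3LYP-D3(BJ)/def2-SVP raises the barrier, counted from the separated molecules, by 2.6 kcal/mol, both in electronic energy in the gas phase. For the functional alone, set against B3LYP-D3(BJ)/def2-SVP, ωB97X-D/def2-SVP//B3LYP-D3(BJ)/def2-SVP raises the barrier, counted from the separated molecules, by 4.7 kcal/mol, both in electronic energy in the gas phase.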